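`C[S:6]Cc1cc(F)cc(F)c1.C=C[CH2:2][Br:8]`

Take nothing on trust and begin with the drawing. S6 in `CSCc1cc(F)cc(F)c1` carries a methyl group and a benzyl group whose ring bears two fluorine atoms. C2 in `C=C[CH2:2][Br:8]` is a methylene carbon with Br8 on one side and a vinyl group on the other. The reaction as drawn is `C[S:6]Cc1cc(F)cc(F)c1.C=C[CH2:2][Br:8]>>C=C[CH2:2][S@+:6](C)Cc1cc(F)cc(F)c1.[Br-:8]`. As drawn, from left to right, this step is a bimolecular alkylation of a sulfide by an alkyl halide to a sulfonium salt. Two bonds change: the new bond S6-C2 forms and C2-Br8 breaks. S6 ends with three carbon neighbours and a formal positive charge, and Br8 ends as a bromide anion.

What could one ask of these groups from the structures alone? The forecaster expected a comparatively easy displacement. The double bond next to C2 should lower the barrier, and bromide should leave readily. The fluorine atoms might weaken S6 slightly as a nucleophile, but the forecaster reasoned that sulfur would remain a good one. The forecaster reasoned that bromide would have to be substantially displaced before the energy turned over. It concluded that the transition state would be late. The forecaster argued that S6-C2 would still be only partly made at the saddle, and that C2-Br8 would change ahead of it. The forecaster expected a single transition state and a path in one stage.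

Now test this against the atoms. One convention comes first: unless something else is named, an energy here is an electronic energy at B3LYP-D3(BJ)/ma-def2-SVP (with p functions on hydrogen) in a conductor-like polarizable continuum model of acetonitrile, and a barrier is counted from the complex of the two partners; the geometries were optimised in that medium too. The bond orders are of Wiberg's kind, in the IAO basis.

How far is S6 from C2, and how strong is C2-Br8?
At 1% of the stretch of the path in which the bonds change the electronic energy at B3LYP-D3(BJ)/ma-def2-SVP (with p functions on hydrogen) in a conductor-like polarizable continuum model of acetonitrile is 2.4 kcal/mol above the complex of the two partners, with S6-C2 at 3.13 Å (bond order 0.03), C2-Br8 at 2.11 Å (0.84).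

Where does the transition state lie?
The transition state comes at 48% of the stretch of the path in which the bonds change. The blind forecast that the transition state would be late does not hold: judged by how far the bond changes have come at the transition state, 47% on average (under 40% early, over 60% late), the transition state is central; the per cent of the stretch says where it lies on the way, which is another measure.

How high is the barrier that S6 must pass to reach C2? One computed figure is a barrier of 17.8 kcal/mol in electronic energy above the complex of the two partners at ωB97M-V/def2-TZVP//B3LYP-D3(BJ)/ma-def2-SVP (with p functions on hydrogen) in a conductor-like polarizable continuum model of acetonitrile. In the calculation the path itself carries a barrier of 9.7 kcal/mol in electronic energy above the complex of the two partners at B3LYP-D3(BJ)/ma-def2-SVP (with p functions on hydrogen) in a conductor-like polarizable continuum model of acetonitrile. The blind forecast of 16.0 kcal/mol for the barrier in electronic energy above the complex of the two partners at B3LYP-D3(BJ)/ma-def2-SVP (with p functions on hydrogen) in a conductor-like polarizable continuum model of acetonitrile lies 6.3 kcal/mol over the calculated value.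

Do S6-C2 and C2-Br8 change in step?
The blind forecast that C2-Br8 would change before S6-C2 along the path holds: along the path S6-C2 lags behind C2-Br8.

At which places is each bond half changed?
C2-Br8 is half changed at 39% of the stretch of the path in which the bonds change, and S6-C2 is half changed at 63% of that stretch.

How many stages does the path have?
The blind forecast that the path would run in one stage holds: the path runs in one stage.

What remains of C2-Br8 past the saddle, and what has S6-C2 become?
At 73% of the stretch of the path in which the bonds change the electronic energy at B3LYP-D3(BJ)/ma-def2-SVP (with p functions on hydrogen) in a conductor-like polarizable continuum model of acetonitrile is 6.7 kcal/mol above the complex of the two partners, with S6-C2 at 2.31 Å (bond order 0.58), C2-Br8 at 2.92 Å (0.13). At 73% of that stretch the path is not yet at its end: the energy there lies 15.5 kcal/mol above the minimum at the product end of the path. The calculation gives a reaction energy of -8.8 kcal/mol in electronic energy between the minima at the two ends of the path at B3LYP-D3(BJ)/ma-def2-SVP (with p functions on hydrogen) in a conductor-like polarizable continuum model of acetonitrile.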